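`C[N:1]=[N+:7]=[N-:3].CN(C)C(=O)[C:6](C)=[CH2:2]>>CN(C)C(=O)[C@:6]1(C)[N:1](C)[N:7]=[N:3][CH2:2]1`

`C[N:1]=[N+:7]=[N-:3].C[C:6](C=O)=[CH2:2]>>C[N:1]1[N:7]=[N:3][CH2:2][C@:6]1(C)C=O`

Read from left to right, both reactions drawn here are of one class: each is a 1,3-dipolar cycloaddition of an azide to an alkene.

The dimethylcarbamoyl member and the formyl member share one partner, methyl azide, a chain of three nitrogen atoms, N1, N7 and N3, with the methyl group on N1. Each also has an alkene with a terminal methylene carbon, C2, double-bonded to C6, and C6 bears a methyl group in both. In both reactions N1-C6 forms, joining the methylated nitrogen to the substituted alkene carbon, and N3-C2 forms, joining the terminal nitrogen to the methylene end. N1-N7 drops to a single bond, and C6-C2 drops to a single bond. No drawn bond breaks. The one group changed is the other substituent on C6: in the dimethylcarbamoyl member its carbonyl carbon carries a nitrogen with two methyl groups, and in the formyl member that carbon carries hydrogen. This group sits directly on C6, an atom that takes on a new bond. Each product is a ring of five atoms, N1, N7, N3, C2 and C6, with a double bond between N7 and N3, a methyl group on N1, and C6 a saturated ring carbon bearing methyl, the changed group, N1 and C2.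

The two barriers have the same kind of zero: the separated molecules; gaps of 1.0 kcal/mol or less are left uncalled; the barriers are given in electronic energy, in the gas phase; one set of geometries, from B3LYP-D3(BJ)/def2-SVP, serves both levels. The barriers at M06-2X/def2-TZVP are 23.8 kcal/mol for the dimethylcarbamoyl member and 20.0 kcal/mol for the formyl member; the gap is 3.8 kcal/mol, and the lower barrier is the formyl member's. The dimethylcarbamoyl member's barrier stands at 21.5 kcal/mol and the formyl member's at 17.9 kcal/mol at ωB97M-V/def2-TZVP; the formyl member's is the lower by 3.6 kcal/mol. Set against M06-2X/def2-TZVP, ωB97M-V/def2-TZVP moves the dimethylcarbamoyl member's barrier by -2.3 kcal/mol and the formyl member's by -2.1 kcal/mol; taken as the formyl member's barrier less the dimethylcarbamoyl member's, the gap is -3.8 kcal/mol at M06-2X/def2-TZVP and -3.6 kcal/mol at ωB97M-V/def2-TZVP, a move of 0.2 kcal/mol. Over 648 counted pairs, made of 640 reactions of this class, a gap moves by 0.2 kcal/mol in the median where a barrier moves by 2.3 kcal/mol (sizes alone), and by 0.4 kcal/mol or less in eight pairs of ten; counted over the 374 pairs whose gap is called at M06-2X/def2-TZVP: the same order at ωB97M-V/def2-TZVP in 353, the other order in none, too close to call in 21; this pair is one of those counted. As for a further pair of this class, the gap at M06-2X/def2-TZVP carries over to ωB97M-V/def2-TZVP as it is, within 0.4 kcal/mol in eight cases of ten; a single barrier is another matter: its median move, 2.3 kcal/mol, is at least twice the gap's, 0.2 kcal/mol; what is counted is what the change of level does to a pair's gap, not the error of either level. Worked on this pair: a move of 0.2 kcal/mol, within the allowance of 0.4 kcal/mol; the pair's order holds: the formyl member has the lower barrier at M06-2X/def2-TZVP and at ωB97M-V/def2-TZVP.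

How often such an estimate holds was counted on some computed cases of the class; for further cases it may hold less often.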